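The forecaster could see the drawn structures, the bonds that change and the setting of the calculation; it could see no number from that calculation. The reaction in front of it was `C(=O)(Nc1ccc(cc1)Cl)C1N(S(c2c(C=1O)c[c:4]([cH:1][cH:8]2)OC)(=O)=O)C.[CH3:5]>>CN1S(C2=C(C=[C:4]([C@H:1]([CH3:5])[CH:8]2)OC)C(=C1C(=O)Nc1ccc(Cl)cc1)O)(=O)=O`. What happens here is an attack of a small carbon radical on a carbon of a six-membered aromatic ring.

The substrate offers C1, a ring carbon that bears a hydrogen and is bonded to C8 and to C4, which carries the methoxy group. The new bond C1-C5 forms at this carbon. In the product C1-C8 and C4-C1 drop to single bonds.

The forecaster reasoned from the parent addition to benzene. It reasoned that the unpaired electron in the adduct would spread over C8, C4 and the ring carbon para to C1, and on into the enol double bond toward the amide. The forecaster expected this extended conjugation to stabilize the adduct and the transition state to a lesser degree, and it expected a barrier somewhat below that of benzene. The forecaster judged the methoxy group a slight help. The sulfonyl group was thought to mildly favor the addition. The forecaster argued that long-range attraction in the gas phase between the radical and this large polarizable molecule would trim the electronic barrier slightly. The forecaster expected an early transition state with a long forming C1-C5 bond, because it expected the addition to release energy. The forecaster concluded with one figure for the barrier and one for C1-C5 at the saddle point.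

For the energies, values are gas-phase electronic energy, counted from the separated molecules. A neural network potential named OrbMol v2 supplied both energies and geometries.

The addition of the methyl radical to C1 has a barrier of 5.5 kcal/mol. The blind guess of 7.5 kcal/mol for the barrier came out 2.0 kcal/mol too high. For the overall step the computation returns a reaction energy of -24.2 kcal/mol between the separated, relaxed molecules of both sides. The path was traced from one initial conformer.

The geometries come next, beginning with the ring bonds at the attacked carbon. The optimised structures have C1-C8 at 1.38 Å at the path's start, C1-C8 measuring 1.40 Å at the saddle point and C1-C8 measuring 1.50 Å at the path's product end. Beside these stand C4-C1 measuring 1.40 Å in the path's first minimum, C4-C1 measuring 1.42 Å in the transition state and C4-C1 measuring 1.50 Å at the path's end. The new bond itself appears with C1-C5 of length 1.54 Å at the path's end and C1-C5 measuring 2.26 Å in the transition structure. The guess of 2.30 Å for C1-C5 ended up 0.04 Å too long. The potential approximates ωB97M-V in def2-TZVPD. The energy of the separated reactants was raised by four tenths of a kcal/mol, a shift fitted to DFT on like steps.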